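Start at the reactant end of the path, and ask what the drawing alone can tell. The reaction as drawn is `COC(=O)c1ccc([C@@:3]2(C(F)(F)F)[CH2:4][C:1](=O)[O:7]2)cc1>>COC(=O)c1ccc([C:3](C(F)(F)F)=[CH2:4])cc1.O=[C:1]=[O:7]`. The step drawn here, read from left to right, is a loss of carbon dioxide from a beta-lactone ([2+2] cycloreversion to an alkene).

What is certain from the structures? The reactant holds a ring of four atoms. C3 carries the trifluoromethyl group and a benzene ring with a methyl ester in the para position, and it is bonded to the methylene carbon C4 and to the ring oxygen O7. C4 is bonded to the carbonyl carbon C1, and C1 is bonded to O7 and to the carbonyl oxygen. Here every ring bond is intact.

What has to change to reach the right-hand side? C4-C1 breaks. C3-O7 breaks. C4-C3 rises to a double bond, and that gives the alkene, with the trifluoromethyl group and the aryl ring on C3 and a methylene end at C4. O7-C1 rises to a double bond, and C1 departs with both of its oxygens as carbon dioxide.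

That much is bookkeeping. The drawing is silent on everything a careful reader has to ask next. Do C4-C1 and C3-O7 change together or one after the other? How many stages does the path have? Where on it does the transition state lie? How high is that transition state, and what does a second method say of the height?

Those answers need agreed terms. Energies are given in electronic energy at B3LYP-D3(BJ)/def2-SVP in the gas phase, unless something else is named, and a barrier is counted from the minimum at the reactant end of the path. For the bonds, by bond order is meant the Wiberg bond order in the IAO basis.

The bonds to watch are the two that must break, C3-O7 and C4-C1. Take a point on the climb and read both of them there. 25% into the stretch of the path in which the bonds change, the electronic energy at B3LYP-D3(BJ)/def2-SVP in the gas phase stands at 24.8 kcal/mol above the minimum at the reactant end of the path; C4-C1 is 1.53 Å long (bond order 0.91), C3-O7 is 1.90 Å long (0.62).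

Attention now moves to the top of the climb. Where does it stand? The transition state lies at 59% of the stretch of the path in which the bonds change. And what do the bond changes themselves say of that place? Judged by how far the bond changes have come, the transition state is central.

How high is it? The calculation gives a barrier of 38.3 kcal/mol in electronic energy above the minimum at the reactant end of the path at B3LYP-D3(BJ)/def2-SVP in the gas phase. Beside it stands a barrier of 46.4 kcal/mol in electronic energy above the minimum at the reactant end of the path at ωB97M-V/def2-TZVP//B3LYP-D3(BJ)/def2-SVP in the gas phase.

Now the timing. Is there a sequence along the path? Along the path C3-O7 changes before C4-C1. Can that sequence be placed on the path in numbers? C3-O7 reaches half of its change at 40% of the stretch of the path in which the bonds change, and C4-C1 reaches half of its change at 66% of that stretch. And at the transition state itself? C3-O7 is further along than C4-C1 at the transition state. Does the path break into separate stages on the way? The path has a single stage.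

Beyond the transition state, the thing to look at is what is left of C4-C1 and C3-O7. 96% into the stretch of the path in which the bonds change, the electronic energy at B3LYP-D3(BJ)/def2-SVP in the gas phase stands at 12.3 kcal/mol above the minimum at the reactant end of the path; C4-C1 is 2.18 Å long (bond order 0.10), C3-O7 is 2.41 Å long (0.02). The point at 96% of that stretch is not the path's end: its energy stands 27.1 kcal/mol above the minimum at the product end of the path. The step comes with a -14.8 kcal/mol reaction energy in electronic energy between the minima at the two ends of the path at B3LYP-D3(BJ)/def2-SVP in the gas phase.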